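The forecaster had only the drawn structures, the list of bonds that change, and the method to be used. It had no energy, no geometry and no bond order. The reactant is `[H]/N=[C:1](\[N:4]=[O:7])[CH:8]=C` and the product is `C=[CH:8][N:4]([O-:7])[C:1]#[NH+]`.

What do the drawings alone say? C8, the inner carbon of the vinyl group, is attached to C1 in the reactant and to N4 in the product. C1-C8 breaks and N4-C8 forms. C1 and N4 are bonded to each other on both sides of the arrow, so the vinyl group moves from one atom to its neighbour. The product is drawn with a negative formal charge on O7 and a positive one on the terminal nitrogen.

How did the forecast picture the crossing? The forecaster pictured a bridged arrangement of three atoms, with C8 expected to be partly bonded to C1 and N4 at once. The forecaster reasoned that the separated charges of the product would cost energy against the neutral reactant. It reasoned that this charge separation would develop only as N4-C8 becomes a real bond, so the transition state should lie toward the product side.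

What did it make of the barrier? The forecaster thought that the pi system of the vinyl group would ease the migration somewhat. It reasoned that breaking a carbon-carbon single bond while building the two charged ends would still be demanding, and that conjugation in the reactant would be lost on the way.

And the lengths? The forecaster expected the breaking bond to be stretched considerably beyond a normal single bond. It expected the forming bond to be fairly short already.

Now the geometry of the optimised saddle point. The new bond comes out as N4-C8 at 1.67 Å at the transition state, against N4-C8 at 1.44 Å at the product end of the path. The blind forecast of 1.75 Å for N4-C8 at the transition state came out 0.08 Å too long, which counts as a hit.

The old bond is next. The calculation starts with C1-C8 at 1.47 Å at the reactant end of the path and finds C1-C8 at 1.80 Å at the transition state. For this distance, the forecast of 2.05 Å for C1-C8 came out 0.25 Å too long.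

How far have the two bonds come? A convention is needed here: by bond order is meant the Wiberg bond order in the IAO basis, by charge the IAO charge, at B3LYP-D3(BJ)/def2-SVP. On that measure N4-C8 has made 62% of its change in bond order at the transition state, and C1-C8 has made 58% of its change in bond order. The bridging carbon has N4-C8 with a bond order of 0.61 and C1-C8 with a bond order of 0.45. In the mean, the two forming and breaking bonds have made 60% of their change in bond order on average. On the position of the saddle point, the blind forecast that the transition state would be late holds: the transition state is late.

How high is the climb? For the energies, what follows is electronic energy at ωB97M-V/def2-TZVP on geometries from B3LYP-D3(BJ)/def2-SVP in the gas phase wherever nothing else is named, with each barrier counted from the minimum at the reactant end of the path. Across three functionals, the barrier in electronic energy above the minimum at the reactant end of the path in the gas phase, always with the saddle point and the minima on both sides as optimised at B3LYP-D3(BJ)/def2-SVP, comes to 56.6 kcal/mol at B3LYP-D3(BJ)/def2-SVP, 56.9 kcal/mol at M06-2X/def2-TZVP and 59.2 kcal/mol at ωB97M-V/def2-TZVP. Set against the last of these values, the blind forecast of 45.0 kcal/mol for the barrier in electronic energy above the minimum at the reactant end of the path at ωB97M-V/def2-TZVP//B3LYP-D3(BJ)/def2-SVP in the gas phase came out 14.2 kcal/mol too low.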